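Look at the reactant `O=C(C(F)(F)F)[C@H:9]1[CH:5]=[CH:6][CH2:7][S:3]1(=O)=O` with me and read what the drawing tells you. It is a ring of five atoms: the sulfur S3, which carries two oxygens, then C9, C5, C6 and C7. What sits on these atoms? C9 bears one hydrogen and a ketone carbonyl whose other side holds the trifluoromethyl group. C7 is a plain methylene end. C5 and C6 share the ring's double bond.

Now look at the products, `O=C(C(F)(F)F)/[CH:9]=[CH:5]/[CH:6]=[CH2:7]` and `O=[S:3]=O`. What has to happen to get there? C9-S3 breaks and C7-S3 breaks, and with that the sulfur leaves with its two oxygens as a molecule of its own. In the carbon chain that remains, C9-C5 rises to a double bond, C6-C7 rises to a double bond, and C5-C6 drops to a single bond. The carbonyl and the trifluoromethyl group stay where they were, on C9. At the saddle point the carbonyl group is s-cis to the forming C9-C5 double bond.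

The geometries, the saddle point and the minima on both sides, were optimised at B3LYP-D3(BJ)/def2-SVP, and every other level you will meet is a single point on those structures.

How high is the barrier? And how does that number differ when another level is named? Before any energy, one convention: unless something else is named, an energy here is an electronic energy at B3LYP-D3(BJ)/def2-SVP in the gas phase, and a barrier is counted from the reactant at its lowest located minimum.

For the geometry's own level the result is a barrier of 15.3 kcal/mol in electronic energy above the reactant at its lowest located minimum at B3LYP-D3(BJ)/def2-SVP in the gas phase. Beside it stands a reaction energy in electronic energy between the separate, relaxed molecules of the two sides at B3LYP-D3(BJ)/def2-SVP in the gas phase that comes to -0.9 kcal/mol.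

Which levels come next? Take the ones with the same name in front, one basis set after another. You then find a barrier of 17.2 kcal/mol in electronic energy above the reactant at its lowest located minimum at B3LYP-D3(BJ)/6-31G(d)//B3LYP-D3(BJ)/def2-SVP in the gas phase. As for the shift, in electronic energy in the gas phase, the change from B3LYP-D3(BJ)/def2-SVP to B3LYP-D3(BJ)/6-31G(d)//B3LYP-D3(BJ)/def2-SVP raises the barrier, counted from the reactant at its lowest located minimum, by 2.0 kcal/mol. The next single point yields a barrier of 19.3 kcal/mol in electronic energy above the reactant at its lowest located minimum at B3LYP-D3(BJ)/def2-TZVP//B3LYP-D3(BJ)/def2-SVP in the gas phase. Here in electronic energy in the gas phase, the change from B3LYP-D3(BJ)/def2-SVP to B3LYP-D3(BJ)/def2-TZVP//B3LYP-D3(BJ)/def2-SVP raises the barrier, counted from the reactant at its lowest located minimum, by 4.1 kcal/mol. The two sides of the equation are then separated by a reaction energy in electronic energy between the separate, relaxed molecules of the two sides at B3LYP-D3(BJ)/def2-TZVP//B3LYP-D3(BJ)/def2-SVP in the gas phase that comes to 2.2 kcal/mol.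

What about the two remaining names? The calculation gives a barrier of 26.6 kcal/mol in electronic energy above the reactant at its lowest located minimum at M06-2X/def2-TZVP//B3LYP-D3(BJ)/def2-SVP in the gas phase. Set against the starting level, in electronic energy in the gas phase, the change from B3LYP-D3(BJ)/def2-SVP to M06-2X/def2-TZVP//B3LYP-D3(BJ)/def2-SVP raises the barrier, counted from the reactant at its lowest located minimum, by 11.4 kcal/mol. With it comes a reaction energy in electronic energy between the separate, relaxed molecules of the two sides at M06-2X/def2-TZVP//B3LYP-D3(BJ)/def2-SVP in the gas phase that comes to 7.5 kcal/mol. One level is left, and it has a barrier of 28.2 kcal/mol in electronic energy above the reactant at its lowest located minimum at ωB97X-D/def2-TZVP//B3LYP-D3(BJ)/def2-SVP in the gas phase. For this one, in electronic energy in the gas phase, the change from B3LYP-D3(BJ)/def2-SVP to ωB97X-D/def2-TZVP//B3LYP-D3(BJ)/def2-SVP raises the barrier, counted from the reactant at its lowest located minimum, by 13.0 kcal/mol. Its companion number is a reaction energy in electronic energy between the separate, relaxed molecules of the two sides at ωB97X-D/def2-TZVP//B3LYP-D3(BJ)/def2-SVP in the gas phase that comes to 6.9 kcal/mol.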